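In `COC(=O)O[C:1](=[CH2:9])[CH2:8][O:3][C:5](C)=[S:6]>>COC(=O)O[C:1]([CH2:9][S:6][C:5](C)=[O:3])=[CH2:8]`, the bond to make is S6-C9 and the bond to break is O3-C8. Reading the drawing from the sulfur end, the reactant is an ester of acetic acid with sulfur in place of the carbonyl oxygen: C5 bears a methyl group, a double bond to S6 and a single bond to O3. O3 is joined to the methylene carbon C8, and C8 is joined to C1. C1 carries a double bond to the methylene end C9, and its other single bond goes to the oxygen of a methyl carbonate group. S6, C5, O3, C8, C1 and C9 are the six atoms of the ring in which the bonds change. The product is new in four more bonds: C5-O3 rises to a double bond, which makes C5 a carbonyl carbon; S6-C5 drops to a single bond, which leaves S6 as the link from C5 to C9; C8-C1 rises to a double bond, which makes C8 the new methylene end; and C1-C9 drops to a single bond.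

This reaction's class has a card (the numbers of one class's reactions, counted together), which rests on 34 reactions of our own computing; each is, as drawn, a [3,3] rearrangement of an O-allylic thiono compound to the S-allylic thiolo compound, drawn as one step; these reactions all start from an O-allyl thionoacetate with a group on the middle carbon of the allyl part; for each the path counted is the one that passes through a chair-shaped saddle point. At ωB97M-V/def2-TZVP//B3LYP-D3(BJ)/def2-SVP in the gas phase, all energies are electronic; a barrier counts from the minimum at the reactant end of the path. 33.3 kcal/mol is the card's median barrier, and 32.5 kcal/mol to 35.9 kcal/mol holds eight of ten of its barriers. The card checks itself: one member is left out and estimated by the median of the rest, and so each in turn; the mean miss is 1.5 kcal/mol, and for 76% of the members the estimate comes within two kcal/mol. The card's estimate for this reaction, made without it, comes to 33.2 kcal/mol. This reaction's barrier from the calculation itself is 35.8 kcal/mol. This barrier lies at the upper edge of the span in which eight of ten of the card's barriers lie, within 0.1 kcal/mol of that end. The estimate came out 2.6 kcal/mol too low, a miss larger than the card's mean error of 1.5 kcal/mol. At the saddle point, S6-C9: between 2.55 Å and 2.63 Å in eight of ten of the card's reactions, 2.59 Å by the card's estimate, 2.55 Å in the calculation; O3-C8: between 1.88 Å and 1.91 Å in eight of ten of the card's reactions, 1.89 Å by the card's estimate, 1.88 Å in the calculation.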